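In the step `C[C:7](=[CH2:2])[CH2:9][S@:8](C)=[N:4]C(=O)c1ccccc1F>>C[C:7]([CH2:2][N:4](C(=O)c1ccccc1F)[S:8]C)=[CH2:9]`, which bonds are new, which are gone, and what stands at the reacting atoms?

S8 carries a methyl group and the methylene carbon C9, and a drawn double bond joins it to N4, which bears a benzoyl group with a fluorine on the ring carbon next to the one holding the carbonyl. The step drawn here, read from left to right, is a [2,3] rearrangement of an allyl sulfilimine to an N-allyl sulfenamide.

In the reactant, C7 carries a methyl group, a double bond to the methylene end C2 and a single bond to the methylene carbon C9, and C9 is bonded to S8. The atoms C2, C7, C9, S8 and N4 make up a chain of five bonded atoms, and C2-N4 forms between its two ends. C9-S8 breaks, which parts the carbon skeleton from the sulfur. C7-C9 rises to a double bond and C2-C7 drops to a single bond, as the two drawings show. The sulfur-nitrogen bond is drawn double in the reactant and single in the product.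

In the product, N4 is bonded to three atoms: C2, the carbonyl carbon and S8. It bears no hydrogen. S8 has two bonded atoms there, N4 and its methyl carbon, and the stereo mark that it wears in the reactant is absent from the product's drawing. C7 now bears its methyl group, the methylene carbon C2 and a double bond to C9, which has become the methylene end of the product.

The two levels differ in how the energy is computed, not in the structures: the geometries are those of B3LYP-D3(BJ)/def2-SVP; a reaction energy is the difference between the reactant and the product, each at its lowest located minimum; all energies are electronic energies in the gas phase. At M06-2X/def2-TZVP this step's reaction energy is -19.9 kcal/mol; at ωB97M-V/def2-TZVP it is -19.4 kcal/mol: a shift of +0.5 kcal/mol. For this class (70 counted steps), the shift has a median of +1.2 kcal/mol, eight of ten from +0.4 kcal/mol to +1.8 kcal/mol; this step, one of those counted, lies inside that span. For a further step in this class, add 1.2 kcal/mol to its reaction energy at M06-2X/def2-TZVP to estimate the one at ωB97M-V/def2-TZVP, allowing 0.8 kcal/mol (how far that span reaches from its median); such a margin covers the move from one level to the other and says nothing of the error left at the second; in this class the margin exceeds half of the median shift (0.8 kcal/mol against 1.2 kcal/mol): eight of ten counted steps shift the same way, by anything from +0.4 kcal/mol to +1.8 kcal/mol, so the rule gives the direction rather than the size. This step by the rule: -19.9 kcal/mol plus 1.2 kcal/mol comes to -18.7 kcal/mol; the value computed at ωB97M-V/def2-TZVP is -19.4 kcal/mol, a gap of 0.7 kcal/mol, inside the margin; if the 1.2 kcal/mol is left out, the gap comes to 0.5 kcal/mol, which is less: this step fares better without the rule.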